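Notes to self on one step, to reread later: `[CH3:7][C:3]([O:9][C:8](=[O:2])N(c1onc(-c2ccc(OC)cc2)n1)C(C)C)(C)C>>O(C)c1ccc(cc1)-c1nc(N([C:8]([OH:2])=[O:9])C(C)C)on1.[C:3](C)(=[CH2:7])C`.

On first sight of the structures the forecaster thought of one concerted cyclic step. It reasoned that the carbonyl oxygen O2 would reach back for H7 on C7 as O9-C3 broke.

In kind, the step is a loss of isobutene from a tert-butyl carbamate.

In the drawing C8 carries O2 and O9, and O9 carries the tertiary carbon C3. C7 is one of the three methyl carbons on C3, and H7 sits on C7. On the product side O2-H7 forms while O9-C3 and C7-H7 break. C8-O2 falls to a single bond, C8-O9 turns into a double bond and C3-C7 turns into a double bond. The products are a carbamic acid and isobutene.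

The forecaster expected a strongly polarised transition state with O9-C3 stretched well ahead of the proton transfer. It reasoned that C3 could carry much positive charge with its three methyl groups around it. The forecaster pictured a tert-butyl cation paired tightly with a carbamate anion. It inferred that O9-C3 should be very long. The forecaster thought H7 would sit between C7 and O2, slightly closer to O2. It reasoned that the developing anionic oxygen would pull H7 strongly.

For the barrier the forecaster judged that the purely electronic value should sit above the enthalpic one, because zero-point energy should fall with the loss of a carbon-hydrogen stretch. The forecaster thought the oxadiazole ring should pull away the nitrogen lone pair, which should make the departing carbamate a better leaving group. It expected that effect to outweigh a somewhat less basic carbonyl oxygen. It concluded that the ring should lower the barrier somewhat.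

Now the calculation. OrbMol v2 (a neural network potential) supplied both energies and geometries. The potential mimics ωB97M-V in def2-TZVPD. A small network trained on like steps at the potential's target DFT level corrected each electronic energy. For all that follows, the scale is gas-phase electronic energy, from the starting minimum.

The step has a barrier of 40.7 kcal/mol. The blind guess of 38.0 kcal/mol for the barrier ended up 2.7 kcal/mol too low. The balance of the whole step is a reaction energy of 12.8 kcal/mol from the first minimum to the last, where the products remain together as one complex. The barrier rests on a single starting conformer.

Now the bonds, with one note on terms: GFN2-xTB provided the bond orders, of Wiberg's kind. Around C8 the computation shows a bond order of 1.36 for C8-O2 in the transition structure and a bond order of 1.50 for C8-O9. At C7 there is a bond order of 1.38 for C3-C7 and a bond order of 0.53 for C7-H7. The remaining pair comes out as a bond order of 0.17 for O9-C3 and a bond order of 0.29 for O2-H7.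

Next come the lengths, with a C7-H7 separation of 1.09 Å at the reactant end of the path and C7-H7 measuring 1.26 Å at the saddle. The carbon-oxygen bond at C3 appears in the optimised structures with an O9-C3 length of 1.47 Å in the path's first minimum and O9-C3 measuring 2.22 Å at the transition state. The guess of 2.40 Å for O9-C3 was 0.18 Å too long. On the oxygen side of H7 the computed structures have O2-H7 at 0.98 Å at the path's product end and O2-H7 measuring 1.39 Å at the transition state. The forecast of 1.30 Å for O2-H7 lay 0.09 Å too short. The guess that H7 would sit slightly closer to O2 did not hold, as it lies closer to C7 at the saddle. Zero-point energy is left out of the electronic energies, and a hydrogen moves in this step.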